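Student: What happens, bond by bond, when this azide meets this alkyne?

Tutor: Let us take it one thing at a time, and begin with the drawing and with what sits on each reacting atom. The azide is `C=C[N:1]=[N+:2]=[N-:7]`. Its three nitrogens form a chain: N1, N2, N7. N1 carries the vinyl group, N2 in the middle carries a formal positive charge, and N7 at the end of the chain carries a formal negative charge and has no further substituent. The alkyne is `CCOC(=O)C[C:5]#[CH:6]`. C5 and C6 are joined by a triple bond. C6 is the terminal carbon and carries a hydrogen. C5 carries a methylene group, and that methylene leads on to the ethyl ester group.

Now look at the other side of the arrow: `C=C[n:1]1[n:2][n:7][cH:6][c:5]1CC(=O)OCC`. This molecule holds a ring of five atoms. Walk round it and you meet N1, N2, N7, C6 and C5, and then N1 again. The vinyl group is still on N1, the methylene and its ester are still on C5, and the hydrogen is still on C6. In the drawing, N1 ends up bonded to C5 and N7 to C6, so two bonds form, N1-C5 and N7-C6.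

As drawn, from left to right, this step is a 1,3-dipolar cycloaddition of an azide to an alkyne. Along the path the bonds change in one stage.

Now we turn to the calculation. The setting, unless another is named: electronic energy, B3LYP-D3(BJ)/def2-SVP, the gas phase, with a barrier measured from the complex of the two partners. Bond orders are Wiberg bond orders in the IAO basis. Keep your eye on two pairs of atoms, N1 with C5 and N7 with C6. At 2% of the stretch of the path in which the bonds change, the electronic energy at B3LYP-D3(BJ)/def2-SVP in the gas phase is 11.5 kcal/mol above the complex of the two partners, with N1-C5 at 2.51 Å (bond order 0.07), N7-C6 at 2.44 Å (0.08).

Where does the transition state lie? The transition state lies at 30% of the stretch of the path in which the bonds change. What do N1-C5 and N7-C6 look like at that spot? At 30% of the stretch of the path in which the bonds change, the electronic energy at B3LYP-D3(BJ)/def2-SVP in the gas phase is 18.5 kcal/mol above the complex of the two partners, with N1-C5 at 2.27 Å (bond order 0.25), N7-C6 at 2.06 Å (0.36).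

How high does the transition state stand? The calculation gives a barrier that comes to 18.5 kcal/mol above the complex of the two partners, in electronic energy at B3LYP-D3(BJ)/def2-SVP in the gas phase. Beside that stands a barrier that comes to 23.9 kcal/mol above the complex of the two partners, in electronic energy at ωB97M-V/def2-TZVP//B3LYP-D3(BJ)/def2-SVP in the gas phase.

How far have the bond changes come at this transition state? Judged by how far the bond changes have come at the transition state, 23% on average (under 40% early, over 60% late), the transition state is early; the per cent of the stretch says where it lies on the way, which is another measure.

Now we walk on along the path. Stay with N1-C5 and N7-C6: at 97% of the stretch of the path in which the bonds change, the electronic energy at B3LYP-D3(BJ)/def2-SVP in the gas phase is 50.0 kcal/mol below the complex of the two partners, with N1-C5 at 1.52 Å (bond order 1.10), N7-C6 at 1.38 Å (1.27). The point at 97% of that stretch is not the path's end: its energy stands 16.0 kcal/mol above the minimum at the product end of the path. The step comes out with a -66.0 kcal/mol reaction energy between the minima at the two ends of the path, in electronic energy at B3LYP-D3(BJ)/def2-SVP in the gas phase.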